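Start at the reactant end and trust nothing but the drawing: `C[C:8]1=[N+:3]([O-:7])CCC1.C[C:4](C)=[CH2:5]>>C[C@@:8]12CCC[N:3]1[O:7][C:4](C)(C)[CH2:5]2`. The step drawn here, read from left to right, is a 1,3-dipolar cycloaddition of a nitrone to an alkene.

Check the left side atom by atom. `C[C:8]1=[N+:3]([O-:7])CCC1` is a five-membered ring with one nitrogen in it, and the remaining ring atoms beyond that nitrogen and its doubly bonded carbon are three methylene groups. The ring nitrogen, N3, bears a formal plus charge and carries the oxygen O7, which bears a formal minus charge. O7 is bonded to N3 alone. N3 is doubly bonded to C8, and C8 bears a methyl group. The other molecule, `[CH2:5]=[C:4](C)C`, is an alkene: C5 is a methylene end, and C4 carries two methyl groups. Nothing on the left joins the two molecules.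

Now the right side. `C[C:4]1(C)[CH2:5][C@:8]2(C)CCC[N:3]2[O:7]1` has two five-membered rings that share one bond. N3 there carries no formal charge, and O7 is bonded to both N3 and C4. Read across the arrow, two bonds form: C8-C5 forms and O7-C4 forms. C8-N3 drops to a single bond, and C5-C4 drops to a single bond.

That much is drawing; for the rest the calculation is the witness, and a witness must have its terms stated. Here the level is B3LYP-D3(BJ)/def2-SVP in the gas phase, energies are told in electronic energy and a barrier is measured from the complex of the two partners, save where something else is named. By bond order is meant the Wiberg bond order in the IAO basis, by charge the IAO charge.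

Look hard at the atoms that have to meet. How far apart do C8 and C5 stand, and O7 and C4, at the near end of the stretch? Once 3% of the stretch of the path in which the bonds change lies behind, the electronic energy at B3LYP-D3(BJ)/def2-SVP in the gas phase has come to 8.6 kcal/mol above the complex of the two partners; C8-C5 measures 2.66 Å (bond order 0.05), O7-C4 measures 2.56 Å (0.05).

Where does the transition state lie? The transition state comes at 48% of the stretch of the path in which the bonds change. And what do C8-C5 and O7-C4 measure at that spot? Once 48% of the stretch of the path in which the bonds change lies behind, the electronic energy at B3LYP-D3(BJ)/def2-SVP in the gas phase has come to 20.0 kcal/mol above the complex of the two partners; C8-C5 measures 2.14 Å (bond order 0.42), O7-C4 measures 2.12 Å (0.33).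

How high is that transition state? In the calculation the climb comes out as a 20.0 kcal/mol barrier in electronic energy above the complex of the two partners at B3LYP-D3(BJ)/def2-SVP in the gas phase. Beside it stands a 22.8 kcal/mol barrier in electronic energy above the complex of the two partners at ωB97M-V/def2-TZVP//B3LYP-D3(BJ)/def2-SVP in the gas phase.

Is the saddle point early, central or late? At the transition state the two forming bonds stand, on average, at 40% of their change in bond order; under 40% counts as early and over 60% as late, so it is central; the per cent of the stretch measures something else, the place on the way. The path has a single stage.

And at the far end of the stretch, what do C8-C5 and O7-C4 measure? Once 98% of the stretch of the path in which the bonds change lies behind, the electronic energy at B3LYP-D3(BJ)/def2-SVP in the gas phase has come to 8.2 kcal/mol below the complex of the two partners; C8-C5 measures 1.61 Å (bond order 0.93), O7-C4 measures 1.59 Å (0.83). The path goes on beyond the point at 98% of that stretch: the energy there is still 6.1 kcal/mol above the minimum at the product end of the path. The calculation gives a reaction energy that comes to -14.3 kcal/mol in electronic energy between the minima at the two ends of the path at B3LYP-D3(BJ)/def2-SVP in the gas phase.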